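`c1ccc([C:7]2=[N:6][C@H:5](c3ccccc3)[CH2:8]2)cc1>>c1ccc([C:7](/[N:6]=[CH:5]/c2ccccc2)=[CH2:8])cc1`

`FC(F)(F)O[C@H:5]1[CH2:8][C:7](c2ccccc2)=[N:6]1>>FC(F)(F)O/[CH:5]=[N:6]/[C:7](c1ccccc1)=[CH2:8]`

One class holds both reactions shown: taken from left to right as drawn, either one is a four-electron ring opening of a 1-azetine.

One group separates the two reactions: the substituent on C5, a phenyl group in the phenyl member and a trifluoromethoxy group in the trifluoromethoxy member. The left-hand side of each reaction is a single molecule with a four-membered ring. The ring atoms are C5, N6, C7 and C8, linked in that order and closed by the bond C8-C5; N6 and C7 share a double bond, and C5 is a saturated ring carbon bearing one hydrogen and the varied group. The right-hand side of each reaction is a single open-chain molecule. Its chain runs C8, C7, N6, C5, with C8 a terminal methylene carbon and C5 the carbon at the other end. In both reactions C8-C5 breaks. C7-N6 drops to a single bond. C8-C7 rises to a double bond, and N6-C5 rises to a double bond. The varied group stands directly on C5, an atom whose bonds change, on the left-hand side and on the right-hand side alike. In the phenyl member a ring carbon of the phenyl group is bonded to C5; in the trifluoromethoxy member the oxygen of the trifluoromethoxy group is bonded to C5, with the three fluorines on the carbon beyond that oxygen.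

Reaction energies are ranked with their signs, the more negative being the lower, and not ranked at 1.0 kcal/mol or less apart; one definition serves both members: right-hand side less left-hand side, taken between the reactant and the product, each at its lowest located minimum; the same structures, those optimised in the gas phase, are used in both media; what is compared throughout is the electronic reaction energy at B3LYP-D3(BJ)/def2-SVP. For the reaction energy in the gas phase the calculation returns -8.3 kcal/mol for the phenyl member and -6.8 kcal/mol for the trifluoromethoxy member, so that the phenyl member lies 1.5 kcal/mol lower. In a conductor-like polarizable continuum model of acetonitrile the reaction energy of the phenyl member is -7.2 kcal/mol and that of the trifluoromethoxy member -4.9 kcal/mol; the two differ by 2.3 kcal/mol, with the phenyl member the lower. The trifluoromethoxy member's reaction energy less the phenyl member's equals the energy of an exchange on paper, in which the trifluoromethoxy member's reaction runs forwards and the phenyl member's backwards. From the gas phase to the conductor-like model of acetonitrile, +1.1 kcal/mol is the shift of the phenyl member's reaction energy and +1.9 kcal/mol that of the trifluoromethoxy member's; the difference between the two changes by 0.8 kcal/mol, from +1.5 kcal/mol to +2.3 kcal/mol. In this class, where 313 pairs of 264 reactions are counted, one reaction energy shifts by 0.9 kcal/mol and a pair's difference by 0.4 kcal/mol (median sizes); in eight pairs out of ten the difference changes by 0.8 kcal/mol at most; a lower member is named in the gas phase in 232 pairs; in the conductor-like model of acetonitrile that member stays lower in 218, gives way in none, and the call is too close in 14; this pair is part of that count. On a further pair from this class, take the difference as it stands in the gas phase and use that value in the conductor-like model of acetonitrile: eight pairs out of ten stay within 0.8 kcal/mol; in 218 of the 232 ranked pairs the lower member stays the same; the 0.4 kcal/mol of a difference compares with 0.9 kcal/mol for a reaction energy on its own: at least double; agreement between the two settings is counted; the accuracy of the continuum model is a separate matter. In this pair the difference changes by 0.8 kcal/mol, within the rule's 0.8 kcal/mol; and the phenyl member keeps the lower reaction energy from the gas phase to the conductor-like model of acetonitrile.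

How often such an estimate holds was counted on some computed cases of the class; for further cases it may hold less often.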